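What barrier does this step have in two kinds of calculation, `CO[B:8](OC)[C@@H:7]1[CH:3]=[CH:5][CH:4]=[C:1]1CC#N>>CO[B:8](OC)[C@H:3]1[CH:7]=[C:1](CC#N)[CH:4]=[CH:5]1`, and where does it stand among the steps of its class? The bond B8-C3 has to be made and the bond B8-C7 has to be broken. The step drawn here, read from left to right, is a [1,5]-sigmatropic shift of a boryl group around a cyclopentadiene ring. The reactant, `CO[B:8](OC)[C@@H:7]1[CH:3]=[CH:5][CH:4]=[C:1]1CC#N`, is a five-membered carbon ring with double bonds at C3-C5 and C4-C1. C7 is its one saturated ring carbon: it carries one hydrogen and the boron atom B8, and B8 bears two methoxy groups. C3, a ring neighbour of C7, carries one hydrogen. C1, the other ring neighbour of C7, carries a cyanomethyl group. In the product, `CO[B:8](OC)[C@@H:3]1[CH:5]=[CH:4][C:1](CC#N)=[CH:7]1`, C3 is the saturated ring carbon and bears B8 and its hydrogen, C7-C1 and C5-C4 are the new double bonds, and C3-C5 and C4-C1 are single bonds. On geometries from B3LYP-D3(BJ)/def2-SVP throughout: electronic energies in the gas phase, with barriers from the reactant at its lowest located minimum. This step's barrier reads 14.6 kcal/mol at M06-2X/def2-TZVP and 15.7 kcal/mol at ωB97M-V/def2-TZVP, a move by +1.1 kcal/mol. The median move among 92 steps of its class computed alike is +0.9 kcal/mol; eight of ten of those steps lie between +0.1 kcal/mol and +1.4 kcal/mol: this step lies inside that span. Take what M06-2X/def2-TZVP gives for the barrier of a next step computed alike, add the class's median, and the result estimates the ωB97M-V/def2-TZVP barrier within an allowance of 0.8 kcal/mol: for eight of ten or more of the counted steps the allowance was enough. The bare distance between this step's two barriers is 1.1 kcal/mol; the class's median added gives a sum of 15.5 kcal/mol, 0.2 kcal/mol away: within the allowance. This step is itself among the 92 steps counted.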